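`C[C:1]1=[CH:8][CH2:2][N:9]=[N:6][C@H:5]1C`

Two bonds have to break: C2-N9 and C5-N6. The rest of the job is a change of bond order between atoms that are already joined. C2-C8 rises to a double bond, C1-C5 rises to a double bond, C8-C1 drops to a single bond, and N6-N9 goes from a double to a triple bond. Look at the starting material, `C[C:1]1=[CH:8][CH2:2][N:9]=[N:6][C@H:5]1C`. It is a six-membered ring with a methyl group on C1 and another on C5, and N6 and N9 are bonded to each other in the ring. With both carbon-nitrogen bonds gone, the ring is open: the carbon part is the diene `C=C/C(C)=C\C`, and the two nitrogens leave as `N#N`. The step drawn here, read from left to right, is a retro-Diels-Alder loss of dinitrogen from a 3,6-dihydropyridazine to a diene.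

Anyone planning around this step has three questions. How high is the barrier? How much energy comes back? And how far do those two numbers differ from one level of theory to another?

The saddle point and the minima on both sides were optimised at B3LYP-D3(BJ)/def2-SVP, and every other level here is a single point on those geometries. For the energies, what follows is electronic energy at B3LYP-D3(BJ)/def2-SVP in the gas phase wherever nothing else is named, with each barrier counted from the reactant at its lowest located minimum. Losing the nitrogen from the ring means passing a 13.8 kcal/mol barrier in electronic energy above the reactant at its lowest located minimum at B3LYP-D3(BJ)/def2-SVP in the gas phase. Going from the ring to the diene and dinitrogen carries a -30.9 kcal/mol reaction energy in electronic energy between the separate, relaxed molecules of the two sides at B3LYP-D3(BJ)/def2-SVP in the gas phase.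

Now the same structures at other levels, one functional after another. The first single point brings a 16.6 kcal/mol barrier in electronic energy above the reactant at its lowest located minimum at M06-2X/def2-TZVP//B3LYP-D3(BJ)/def2-SVP in the gas phase. For the overall step, the same single points bring a -36.6 kcal/mol reaction energy in electronic energy between the separate, relaxed molecules of the two sides at M06-2X/def2-TZVP//B3LYP-D3(BJ)/def2-SVP in the gas phase. Set against the starting level, in electronic energy in the gas phase, the change from B3LYP-D3(BJ)/def2-SVP to M06-2X/def2-TZVP//B3LYP-D3(BJ)/def2-SVP raises the barrier, counted from the reactant at its lowest located minimum, by 2.8 kcal/mol.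

The last two levels share one functional and differ in basis set. Taking the Pople-style basis set, the calculation arrives at an 18.4 kcal/mol barrier in electronic energy above the reactant at its lowest located minimum at ωB97X-D/6-311+G(d,p)//B3LYP-D3(BJ)/def2-SVP in the gas phase. The overall step there comes out as a -32.4 kcal/mol reaction energy in electronic energy between the separate, relaxed molecules of the two sides at ωB97X-D/6-311+G(d,p)//B3LYP-D3(BJ)/def2-SVP in the gas phase. As a shift, in electronic energy in the gas phase, the change from B3LYP-D3(BJ)/def2-SVP to ωB97X-D/6-311+G(d,p)//B3LYP-D3(BJ)/def2-SVP raises the barrier, counted from the reactant at its lowest located minimum, by 4.6 kcal/mol.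

Then comes the other basis set, with an 18.4 kcal/mol barrier in electronic energy above the reactant at its lowest located minimum at ωB97X-D/def2-TZVP//B3LYP-D3(BJ)/def2-SVP in the gas phase. Ring to diene and dinitrogen now stands at a -34.0 kcal/mol reaction energy in electronic energy between the separate, relaxed molecules of the two sides at ωB97X-D/def2-TZVP//B3LYP-D3(BJ)/def2-SVP in the gas phase. The last shift reads the same way round: in electronic energy in the gas phase, the change from B3LYP-D3(BJ)/def2-SVP to ωB97X-D/def2-TZVP//B3LYP-D3(BJ)/def2-SVP raises the barrier, counted from the reactant at its lowest located minimum, by 4.6 kcal/mol.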